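`CC[C@H:8]([CH:5]=[CH2:2])[N+:3](C)(C)[O-:4]>>CC/[CH:8]=[CH:5]/[CH2:2][O:4][N:3](C)C`

`CCC(=O)[C@H:8]([CH:5]=[CH2:2])[N+:3](C)(C)[O-:4]>>CCC(=O)/[CH:8]=[CH:5]/[CH2:2][O:4][N:3](C)C`

As drawn, from left to right, either reaction is a [2,3]-Meisenheimer rearrangement of an allylic amine oxide.

In both the ethyl member and the propanoyl member, the reacting framework is the same. A positively charged nitrogen, N3, carries two methyl groups, the negatively charged oxygen O4 and the carbon C8. C8 in turn carries a hydrogen and a vinyl unit, whose internal carbon is C5 and whose terminal methylene carbon is C2. In each reaction one bond forms and one breaks: C2-O4 forms, and C8-N3 breaks. Within the carbon chain, C2-C5 drops to a single bond and C5-C8 rises to a double bond. O4 remains bonded to N3.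

The one group that is changed stands on C8, an atom that loses its bond to nitrogen. In the ethyl member it is an ethyl group, attached through a methylene carbon; in the propanoyl member it is a propanoyl group, attached through its carbonyl carbon. The products are hydroxylamine ethers, in which neutral N3 keeps its two methyl groups and O4 links N3 to C2. C2 is attached to the double bond C5-C8, drawn trans. In the propanoyl member's product, the ketone carbonyl stands directly on the alkene carbon C8.

Gaps of 1.0 kcal/mol or less are left uncalled; both members' barriers are counted from the reactant at its lowest located minimum; both media use one set of geometries, optimised in the gas phase; the kind of energy and the level stay the same throughout: electronic energy, at B3LYP-D3(BJ)/def2-SVP.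

The ethyl member comes to a barrier of 10.6 kcal/mol in the gas phase, the propanoyl member to one of 8.8 kcal/mol, a gap of 1.8 kcal/mol with the propanoyl member as the lower.

For the ethyl member the barrier in a conductor-like polarizable continuum model of acetonitrile is 14.8 kcal/mol, for the propanoyl member it is 10.6 kcal/mol: the propanoyl member has the lower barrier, by 4.2 kcal/mol.

With the change of medium the ethyl member's barrier moves by +4.2 kcal/mol and the propanoyl member's by +1.8 kcal/mol; the gap, the propanoyl member's barrier less the ethyl member's, goes from -1.8 kcal/mol to -4.2 kcal/mol: a move of 2.4 kcal/mol.

Over 196 counted pairs, made of 103 reactions of this class, the sizes of the moves have these medians: 4.2 kcal/mol for a barrier, 0.8 kcal/mol for a gap; for eight of ten gaps the move is 1.4 kcal/mol or less; of the 110 pairs with a called gap in the gas phase the order is the same in the conductor-like model of acetonitrile for 99, the other way round for none and too close to call for 11; this pair is one of those counted.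

When a further pair of the class is taken up, carry the gap over from the gas phase to the conductor-like model of acetonitrile unchanged and allow 1.4 kcal/mol, which covers eight cases of ten; the barriers themselves move at least twice as far: 4.2 kcal/mol in the median against 0.8 kcal/mol; what is counted is what the change of medium does to a pair's gap, not the error of the continuum model.

This pair's own move of the gap, 2.4 kcal/mol, lies beyond the 1.4 kcal/mol that covers eight cases of ten; the order of the two holds, with the propanoyl member the lower in the gas phase as in the conductor-like model of acetonitrile.

How often such an estimate holds was counted on some computed cases of the class; for further cases it may hold less often.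

Outside that comparison, on the same geometries, the more reliable ωB97M-V/def2-TZVP gives gas-phase barriers of 21.1 kcal/mol for the ethyl member and 18.3 kcal/mol for the propanoyl member.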